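Here is the step as drawn: `CO[C:5](=[O:3])[CH-:1][N+:2]#[C:8]CC(C)C>>CO[c:5]1[o:3][c:8](CC(C)C)[n:2][cH:1]1`. On the left, C1 carries one hydrogen and the formal minus charge, and it stands between the ester group and N2, which holds the formal plus charge. The ester carbon C5 bears the methoxy group and the carbonyl oxygen O3. At the far end, C8 is triple-bonded to N2 and carries the isobutyl group. On the right, O3, C5, C1, N2 and C8 make up a five-membered ring, with the methoxy group on C5, the isobutyl group on C8 and the hydrogen still on C1. As drawn, from left to right, this step is a ring closure of a C-acyl nitrile ylide to an oxazole.

One new bond is drawn: C8-O3 forms and closes the ring. In the drawing, C5-O3 drops to a single bond, N2-C8 drops to a double bond and C1-C5 rises to a double bond. The saddle point and the minima on both sides were optimised at B3LYP-D3(BJ)/def2-SVP, and each further level is a single point on those geometries. As a chemist planning this ring closure, I have two plain questions. How high is the barrier, and how far does that number differ from one level to the next?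

The setting, unless another is named: electronic energy, B3LYP-D3(BJ)/def2-SVP, the gas phase, with a barrier measured from the reactant at its lowest located minimum. On the geometry's own terms, the ring closure faces a barrier that comes to 8.8 kcal/mol above the reactant at its lowest located minimum, in electronic energy at B3LYP-D3(BJ)/def2-SVP in the gas phase. The next single point gives a barrier that comes to 10.1 kcal/mol above the reactant at its lowest located minimum, in electronic energy at B3LYP/def2-SVP//B3LYP-D3(BJ)/def2-SVP in the gas phase. A further one brings a barrier that comes to 8.6 kcal/mol above the reactant at its lowest located minimum, in electronic energy at B3LYP-D3(BJ)/def2-TZVP//B3LYP-D3(BJ)/def2-SVP in the gas phase. The fourth level gives the ring closure a barrier that comes to 8.5 kcal/mol above the reactant at its lowest located minimum, in electronic energy at M06-2X/6-31G(d)//B3LYP-D3(BJ)/def2-SVP in the gas phase. The last of the set gives a barrier that comes to 8.9 kcal/mol above the reactant at its lowest located minimum, in electronic energy at M06-2X/6-311+G(d,p)//B3LYP-D3(BJ)/def2-SVP in the gas phase.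

Now the other end of the path, where the ring is finished. In the same order of levels, the step starts with a reaction energy of -19.2 kcal/mol between the reactant and the product, each at its lowest located minimum, in electronic energy at B3LYP-D3(BJ)/def2-SVP in the gas phase. The next entry for the ring closure is a reaction energy of -19.0 kcal/mol between the reactant and the product, each at its lowest located minimum, in electronic energy at B3LYP/def2-SVP//B3LYP-D3(BJ)/def2-SVP in the gas phase. After that comes a reaction energy of -17.6 kcal/mol between the reactant and the product, each at its lowest located minimum, in electronic energy at B3LYP-D3(BJ)/def2-TZVP//B3LYP-D3(BJ)/def2-SVP in the gas phase. The fourth level gives a reaction energy of -28.4 kcal/mol between the reactant and the product, each at its lowest located minimum, in electronic energy at M06-2X/6-31G(d)//B3LYP-D3(BJ)/def2-SVP in the gas phase. The last of the set gives a reaction energy of -25.5 kcal/mol between the reactant and the product, each at its lowest located minimum, in electronic energy at M06-2X/6-311+G(d,p)//B3LYP-D3(BJ)/def2-SVP in the gas phase.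

Back to the barrier, which is the number I plan around. How far does each single point stand from the level of the geometry? Keeping the basis set, in electronic energy in the gas phase, the change from B3LYP-D3(BJ)/def2-SVP to B3LYP/def2-SVP//B3LYP-D3(BJ)/def2-SVP raises the barrier, counted from the reactant at its lowest located minimum, by 1.3 kcal/mol. Keeping the dispersion term and taking the other basis set, in electronic energy in the gas phase, the change from B3LYP-D3(BJ)/def2-SVP to B3LYP-D3(BJ)/def2-TZVP//B3LYP-D3(BJ)/def2-SVP moves the barrier, counted from the reactant at its lowest located minimum, by 0.2 kcal/mol: the two values count as about the same. That leaves the two remaining levels. For the first of them, in electronic energy in the gas phase, the change from B3LYP-D3(BJ)/def2-SVP to M06-2X/6-31G(d)//B3LYP-D3(BJ)/def2-SVP moves the barrier, counted from the reactant at its lowest located minimum, by 0.3 kcal/mol: the two values count as about the same. For the second, in electronic energy in the gas phase, the change from B3LYP-D3(BJ)/def2-SVP to M06-2X/6-311+G(d,p)//B3LYP-D3(BJ)/def2-SVP moves the barrier, counted from the reactant at its lowest located minimum, by 0.1 kcal/mol: the two values count as about the same.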